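`O=S(=O)(c1ccccc1)[N:1]=[N+:6]=[N-:3].O=C[CH:2]=[CH2:9]`

A benzenesulfonyl group sits on N1 of the azide and a formyl group on C2 of the alkene: `O=S(=O)(c1ccccc1)[N:1]=[N+:6]=[N-:3].O=C[CH:2]=[CH2:9]>>O=C[C@@H:2]1[N:1](S(=O)(=O)c2ccccc2)[N:6]=[N:3][CH2:9]1`. As drawn, from left to right, this step is a 1,3-dipolar cycloaddition of an azide to an alkene. The left side holds two molecules. Benzenesulfonyl azide, `[N-:3]=[N+:6]=[N:1]S(=O)(=O)c1ccccc1`, has a chain of three nitrogens, N1, N6 and N3, with a double bond drawn between each neighbouring pair. N1 is bonded to the sulfur of the sulfonyl group, and that sulfur also carries two oxygens and a phenyl ring. N6 bears the formal plus charge and N3 the formal minus charge, and N3 has no further substituent. Acrolein, `[CH2:9]=[CH:2]C=O`, is a three-carbon aldehyde with its carbon-carbon double bond between C2 and C9. C2 carries one hydrogen and the formyl group, and C9 is a methylene end. The right side holds one molecule, `O=C[C@H:2]1[CH2:9][N:3]=[N:6][N:1]1S(=O)(=O)c1ccccc1`, with a five-membered ring of N1, N6, N3, C9 and C2 in that order. Two bonds form: N1-C2 and N3-C9. C2-C9 drops to a single bond, and N1-N6 drops to a single bond. No bond breaks outright, and no atom leaves. The one double bond of the ring lies between N6 and N3, and the product carries no formal charges. N1 has three bonds, to the sulfur, to N6 and to C2. C2 keeps its formyl group and its hydrogen, and it is a stereocentre, drawn with one defined configuration. C9 is a ring methylene between C2 and N3. A reaction energy is the difference between the separate, relaxed molecules of the two sides; the geometries come from B3LYP-D3(BJ)/def2-SVP and stay the same at both levels; all energies are electronic energies in the gas phase. From M06-2X/def2-TZVP to ωB97M-V/def2-TZVP this step's reaction energy goes from -21.3 kcal/mol to -24.6 kcal/mol; that is a shift of -3.3 kcal/mol. In this class, with 636 steps counted, the median shift is -3.4 kcal/mol and eight of ten fall between -4.0 kcal/mol and -2.8 kcal/mol; among those counted, this step lies inside that span. For a further step in this class, take 3.4 kcal/mol off the value at M06-2X/def2-TZVP, and the result estimates its reaction energy at ωB97M-V/def2-TZVP; the margin is 0.6 kcal/mol (how far the span above reaches from its median); such a margin covers the move from one level to the other and says nothing of the error left at the second. This step by the rule: -21.3 kcal/mol less 3.4 kcal/mol comes to -24.7 kcal/mol; the value computed at ωB97M-V/def2-TZVP is -24.6 kcal/mol; the difference, 0.1 kcal/mol, is inside the margin.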